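Look at what sits around the reacting atoms in `N#CC[C:4](CC#N)=[S+:8][O-:3].C[C:7]#[C:5]C(F)F>>C[C:7]1=[C:5](C(F)F)[O:3][S:8][C:4]1(CC#N)CC#N`. In `N#CC[C:4](CC#N)=[S+:8][O-:3]`, C4 carries two cyanomethyl groups and a double bond to S8, and S8 carries O3, with a formal plus on S8 and a formal minus on O3. In `C[C:7]#[C:5]C(F)F`, the triple bond C7-C5 has a methyl group on C7 and a difluoromethyl group on C5.

Two bonds form: C4-C7 and O3-C5. C4-S8 drops to a single bond, and C7-C5 drops to a double bond. The product, `C[C:7]1=[C:5](C(F)F)[O:3][S:8][C:4]1(CC#N)CC#N`, has a five-membered ring of C4, C7, C5, O3 and S8, with both cyanomethyl groups on C4 and the methyl and difluoromethyl groups on the ring double bond.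

The step drawn here, read from left to right, is a 1,3-dipolar cycloaddition of a sulfine (a thiocarbonyl oxide) to an alkyne.

At the saddle point the reacting atoms form a ring of five atoms. The saddle point and the minima on both sides were optimised at B3LYP-D3(BJ)/def2-SVP, and every other level here is a single point on those geometries. How high is the barrier over this saddle point? How far does that number differ from level to level, with the geometries left as they are?

Unless something else is named, an energy here is an electronic energy at B3LYP-D3(BJ)/def2-SVP in the gas phase, and a barrier is counted from the complex of the two partners. Start with the change of basis set alone: in electronic energy in the gas phase, the change from B3LYP-D3(BJ)/def2-SVP to B3LYP-D3(BJ)/def2-TZVP//B3LYP-D3(BJ)/def2-SVP raises the barrier, counted from the complex of the two partners, by 4.9 kcal/mol. The next two levels share one basis set. For the first of them, in electronic energy in the gas phase, the change from B3LYP-D3(BJ)/def2-SVP to B3LYP/6-31G(d)//B3LYP-D3(BJ)/def2-SVP raises the barrier, counted from the complex of the two partners, by 4.3 kcal/mol. For the second, in electronic energy in the gas phase, the change from B3LYP-D3(BJ)/def2-SVP to M06-2X/6-31G(d)//B3LYP-D3(BJ)/def2-SVP raises the barrier, counted from the complex of the two partners, by 1.4 kcal/mol.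

Where, then, do the barriers themselves stand? The starting figure for this saddle point is a 22.9 kcal/mol barrier in electronic energy above the complex of the two partners at B3LYP-D3(BJ)/def2-SVP in the gas phase. With the basis set changed, the calculation has a 27.7 kcal/mol barrier in electronic energy above the complex of the two partners at B3LYP-D3(BJ)/def2-TZVP//B3LYP-D3(BJ)/def2-SVP in the gas phase. Next in line stands a 27.2 kcal/mol barrier in electronic energy above the complex of the two partners at B3LYP/6-31G(d)//B3LYP-D3(BJ)/def2-SVP in the gas phase. The last of the levels brings a 24.2 kcal/mol barrier in electronic energy above the complex of the two partners at M06-2X/6-31G(d)//B3LYP-D3(BJ)/def2-SVP in the gas phase.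

How much energy separates the two ends of the path, with the ring product at one end? The computed starting figure here is a reaction energy of -52.1 kcal/mol in electronic energy between the minima at the two ends of the path at B3LYP-D3(BJ)/def2-SVP in the gas phase. Beside it stands a reaction energy of -36.5 kcal/mol in electronic energy between the minima at the two ends of the path at B3LYP-D3(BJ)/def2-TZVP//B3LYP-D3(BJ)/def2-SVP in the gas phase. Then comes a reaction energy of -46.8 kcal/mol in electronic energy between the minima at the two ends of the path at B3LYP/6-31G(d)//B3LYP-D3(BJ)/def2-SVP in the gas phase. The series closes with a reaction energy of -58.7 kcal/mol in electronic energy between the minima at the two ends of the path at M06-2X/6-31G(d)//B3LYP-D3(BJ)/def2-SVP in the gas phase.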